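Which bonds have to be made and broken in `COC(=O)[C:8](C#N)=[N+:1]=[N-:4].C1CC1[C:3]#[CH:2]>>COC(=O)[C@:8]1(C#N)[N:1]=[N:4][CH:2]=[C:3]1C1CC1`, and what stands at the reacting atoms on each side?

As drawn, from left to right, this step is a 1,3-dipolar cycloaddition of a diazo compound to an alkyne.

The new bonds are C8-C3 and N4-C2, and no pair of atoms is parted outright. C8-N1 drops to a single bond, and C3-C2, a triple bond on the left, is a double bond on the right. The left side holds two molecules. The diazo compound `COC(=O)[C:8](C#N)=[N+:1]=[N-:4]` carries a methyl ester group and a cyano group on C8, which is double-bonded to N1; N1 has a positive formal charge, and N4, the end of the chain, a negative one. The alkyne `[CH:2]#[C:3]C1CC1` has a hydrogen on C2 and a cyclopropyl group on C3. The right side holds one molecule, `COC(=O)[C@:8]1(C#N)[N:1]=[N:4][CH:2]=[C:3]1C1CC1`, a five-membered ring of C8, N1, N4, C2 and C3 with no formal charge on any atom. The drawn product pairs C3, the carbon with the cyclopropyl group, with C8, and C2, the carbon with the hydrogen, with N4. C8 now has four single bonds, and the drawing gives it one defined configuration.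

Each reaction energy is taken between the separate, relaxed molecules of the two sides; the two levels differ in how the energy is computed, not in the structures: the geometries are those of B3LYP-D3(BJ)/def2-SVP; all energies are electronic energies in the gas phase.

The reaction energy of this step is -33.0 kcal/mol at B3LYP/def2-SVP, -41.4 kcal/mol at B3LYP-D3(BJ)/def2-SVP: the reaction energy shifts by -8.4 kcal/mol.

Within the class, over 479 counted steps, the shift has a median of -7.3 kcal/mol, eight of ten from -9.5 kcal/mol to -5.5 kcal/mol; this step, one of those counted, lies inside that span.

With a further step of this class in hand, its reaction energy at B3LYP/def2-SVP less 7.3 kcal/mol stands for the one at B3LYP-D3(BJ)/def2-SVP, with a margin of 2.2 kcal/mol, that span's farthest reach from its median; the margin tells how well the one level can stand in for the other in this class, not how accurate either is.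

Applied to this step, the rule turns -33.0 kcal/mol into -40.3 kcal/mol (less 7.3 kcal/mol); the calculation at B3LYP-D3(BJ)/def2-SVP has -41.4 kcal/mol, a gap of 1.1 kcal/mol, inside the margin.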